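Begin with the structures: `C/[C:2](=[CH:7]/[C:4](C1CCCC1)=[O:8])[O:6][CH:9]=O>>C[C:2](/[CH:7]=[C:4](/C1CCCC1)[O:8][CH:9]=O)=[O:6]`.

On the left, C2 carries a methyl group and O6, C4 carries a cyclopentyl group and O8, and C7, with its one hydrogen, stands between them. C9 is the carbon of a formyl group, and it is attached to O6.

Which bonds must change? O8-C9 forms and O6-C9 breaks. C4-C7 rises to a double bond, and C2-O6 rises to a double bond. O8-C4 drops to a single bond, and C7-C2 drops to a single bond. Read together, the formyl group ends on O8, and O6 ends as a ketone oxygen on C2.

The step drawn here, read from left to right, is a 1,5-shift of an acyl group between the two oxygens of an enol ester of a 1,3-dicarbonyl compound.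

Where do the structures of this step come from? The saddle point and the minima on both sides were optimised at B3LYP-D3(BJ)/def2-SVP in the gas phase, and each other level here is a single point on those geometries.

How high is the barrier, and how far does that number differ from level to level? Three other levels stand beside the geometry's own: its functional with another basis set, then a second functional with two basis sets. Unless something else is named, an energy here is an electronic energy at B3LYP-D3(BJ)/def2-SVP in the gas phase, and a barrier is counted from the reactant at its lowest located minimum.

What does each of the three do to the barrier? Start with the basis set. Going from B3LYP-D3(BJ)/def2-SVP to B3LYP-D3(BJ)/def2-TZVP//B3LYP-D3(BJ)/def2-SVP, in electronic energy in the gas phase, moves the barrier, counted from the reactant at its lowest located minimum, by 0.8 kcal/mol, which counts as about the same. Now the second functional. Going from B3LYP-D3(BJ)/def2-SVP to M06-2X/6-31G(d)//B3LYP-D3(BJ)/def2-SVP, in electronic energy in the gas phase, raises the barrier, counted from the reactant at its lowest located minimum, by 3.0 kcal/mol. Its other basis set comes next. Going from B3LYP-D3(BJ)/def2-SVP to M06-2X/def2-TZVP//B3LYP-D3(BJ)/def2-SVP, in electronic energy in the gas phase, raises the barrier, counted from the reactant at its lowest located minimum, by 2.4 kcal/mol.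

What are the barriers themselves, level by level? The level of the geometry gives a barrier in electronic energy above the reactant at its lowest located minimum at B3LYP-D3(BJ)/def2-SVP in the gas phase that comes to 12.1 kcal/mol. Next stands a barrier in electronic energy above the reactant at its lowest located minimum at B3LYP-D3(BJ)/def2-TZVP//B3LYP-D3(BJ)/def2-SVP in the gas phase that comes to 11.3 kcal/mol. The second functional brings a barrier in electronic energy above the reactant at its lowest located minimum at M06-2X/6-31G(d)//B3LYP-D3(BJ)/def2-SVP in the gas phase that comes to 15.1 kcal/mol. With its other basis set, the calculation has a barrier in electronic energy above the reactant at its lowest located minimum at M06-2X/def2-TZVP//B3LYP-D3(BJ)/def2-SVP in the gas phase that comes to 14.5 kcal/mol.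

What of the two sides? Each holds one ketone carbonyl and one carbon-carbon double bond with the formyloxy group on it. On the left that group shares its carbon with the methyl group, on the right with the cyclopentyl group. The energy between them is a question of its own, asked at the same four levels. The geometry's own level gives a 0.7 kcal/mol reaction energy in electronic energy between the separate, relaxed molecules of the two sides at B3LYP-D3(BJ)/def2-SVP in the gas phase. Next comes a 0.1 kcal/mol reaction energy in electronic energy between the separate, relaxed molecules of the two sides at B3LYP-D3(BJ)/def2-TZVP//B3LYP-D3(BJ)/def2-SVP in the gas phase. The second functional brings a 0.8 kcal/mol reaction energy in electronic energy between the separate, relaxed molecules of the two sides at M06-2X/6-31G(d)//B3LYP-D3(BJ)/def2-SVP in the gas phase. With its other basis set stands a 0.6 kcal/mol reaction energy in electronic energy between the separate, relaxed molecules of the two sides at M06-2X/def2-TZVP//B3LYP-D3(BJ)/def2-SVP in the gas phase.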